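`[H]/N=[C:3](\N)[CH:2](C(N)C=C)[NH2:7]`

The step starts from one molecule in which two neighbouring carbons, C2 and C3, each carry nitrogen: `[H]/N=[C:3](\N)[CH:2](C(N)C=C)[NH2:7]>>C=CC(N)[C-:2]=[NH2+:7].[H]/N=[CH:3]\N`. What changes in this step is this: a carbon-hydrogen bond forms, a carbon-carbon bond breaks, a carbon-hydrogen bond breaks and a carbon-nitrogen single bond becomes a double bond; the class of this step holds steps that start from one molecule, taken from two public data sets and computed anew, that share one pattern of such changes with it. The sorting looks at the changing bonds and at which of them share an atom, at nothing beyond in the molecule; the members hold up to 10 non-hydrogen atoms.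

The reactant is an open chain of five carbons that carries four nitrogens and ends in a vinyl group. C3 stands at one end of the chain and bears an imino nitrogen and an amino nitrogen, with no hydrogen on it. C2 is its one carbon neighbour and holds three other substituents: H2, the amino nitrogen N7, and a carbon that bears an amino group and the vinyl group. In the step, C2-H2 breaks and C3-H2 forms, and C2-C3 breaks in the same step, which parts the molecule in two. C2-N7 rises to a double bond. At the saddle point three of the four named atoms, C2, C3 and H2, form a ring, and N7 lies outside it. One product is the small molecule in which C3 now bears the former H2 beside its two nitrogens. In the other, C2 has no hydrogen and bears a formal negative charge, and N7 bears a formal positive charge and two hydrogens.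

Geometries from B3LYP-D3(BJ)/def2-SVP; on them electronic energies in the gas phase, barriers from the minimum at the reactant end of the path. This step's barrier is 72.9 kcal/mol at B3LYP-D3(BJ)/def2-SVP and 79.6 kcal/mol at ωB97M-V/def2-TZVP: it moves by +6.7 kcal/mol. The 94 steps of its class computed alike show +5.3 kcal/mol in the median for that change, eight of ten between +0.8 kcal/mol and +9.3 kcal/mol: this step lies inside that span. For a next step of this class computed alike, add the class's median to its barrier at B3LYP-D3(BJ)/def2-SVP and allow 4.5 kcal/mol either way for the barrier at ωB97M-V/def2-TZVP: in the class itself that held for eight of ten or more of the steps. Two distances for this step: 6.7 kcal/mol between its barriers at B3LYP-D3(BJ)/def2-SVP and at ωB97M-V/def2-TZVP as they stand, 1.4 kcal/mol once the median is added (78.2 kcal/mol): the latter is within the allowance. The 94 steps counted include this step.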